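`C[C:4]#[N+:5][O-:9].O=C1CCC[CH:2]=[C:7]1Cl>>C[C:4]1=[N:5][O:9][C@H:2]2CCCC(=O)[C@@:7]12Cl`

`C[C:4]#[N+:5][O-:9].C[C:7]1=[CH:2]CCCC1=O>>C[C:4]1=[N:5][O:9][C@H:2]2CCCC(=O)[C@@:7]12C`

Taken from left to right as drawn, the one reaction is a 1,3-dipolar cycloaddition of a nitrile oxide to an alkene and so is the other.

Both the chloro member and the methyl member start from the same nitrile oxide on the left-hand side: a chain of C4, N5 and O9 with a methyl group on C4, a formal positive charge on N5 and a formal negative charge on O9. The second partner in each member is a six-membered ring ketone with one ring double bond, C7-C2, and C7 is bonded to the carbonyl carbon. On the right-hand side of each member stands one molecule: the six-membered ring now shares C7-C2 with a new ring of five atoms, C4, N5, O9, C2 and C7. Two bonds form in both members: C4-C7 and O9-C2. The double bond C7-C2 drops to a single bond, and the triple bond C4-N5 is a double bond on the right-hand side. The formal charges on N5 and O9 are gone. The one group changed is the group on C7: the chloro member has a chlorine atom there, the methyl member a methyl group. On the left-hand side this group sits on C7, a carbon of the double bond. On the right-hand side it sits on the same atom, which is bonded to C4, C2 and the carbonyl carbon. In each member the group stands directly on an atom whose bonds change.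

Either member's reaction energy is a difference between the separate, relaxed molecules of the two sides: right-hand side less left-hand side; the level B3LYP-D3(BJ)/def2-SVP and the gas phase are common to the four reaction energies; reactants and products keep the structures optimised at B3LYP-D3(BJ)/def2-SVP, where their harmonic frequencies are computed as well; which member has the lower, that is the more negative, reaction energy is said only for differences above 1.0 kcal/mol; the conditions behind a free energy are an ideal gas at 1 atm for each molecule, and 298.15 K; where two molecules become one, the free motion of two is traded for vibration in one, and the entropy so lost puts the reaction energy in free energy above the electronic one. In electronic energy the reaction energy of the chloro member is -38.3 kcal/mol and that of the methyl member -36.8 kcal/mol: the chloro member is lower in reaction energy by 1.5 kcal/mol. For the reaction energy in free energy the calculation returns -21.8 kcal/mol for the chloro member and -20.3 kcal/mol for the methyl member; the two differ by 1.5 kcal/mol, with the chloro member the lower. Run the methyl member's reaction forwards and the chloro member's backwards, on paper: the energy of that exchange is the methyl member's reaction energy less the chloro member's. Between electronic energy and free energy the shifts in reaction energy are +16.5 kcal/mol for the chloro member, +16.5 kcal/mol for the methyl member: the difference stays at +1.5 kcal/mol, the same to the tenth. For this class the count runs over 865 pairs, which draw on 961 reactions: the median shift of a reaction energy is 17.2 kcal/mol in size, the median change of a difference 0.5 kcal/mol; eight in ten differences change by 1.0 kcal/mol or less; 624 pairs can be ranked in electronic energy, and in free energy the ranking is unchanged in 553, reversed in none and lost, as too close, in 71; this pair is part of that count. If the pair is a new one of this class, take the difference as it stands in electronic energy and use that value in free energy: eight pairs out of ten stay within 1.0 kcal/mol; the ranking is kept in 553 of 624 ranked pairs; for a single reaction energy the median shift is 17.2 kcal/mol, two times the difference's 0.5 kcal/mol or more; agreement between the two settings is counted; the accuracy of the harmonic treatment is a separate matter. The rule holds exactly here: the difference is the same to the tenth at both settings; the chloro member stays the lower member, in electronic energy and in free energy.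

How often such an estimate holds was counted on some computed cases of the class; for further cases it may hold less often.

With the geometries unchanged, a better level, ωB97M-V/def2-TZVP, gives electronic reaction energies of -43.9 kcal/mol for the chloro member and -44.2 kcal/mol for the methyl member. By those values the two reaction energies are too close to rank. In free energy, by the same corrections as above, they become -27.4 kcal/mol for the chloro member and -27.7 kcal/mol for the methyl member, so there the two reaction energies are too close to rank.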